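`Clc1cccc(/[CH:2]=[S+:1]/[O-:4])c1.CS[C:9]#[C:8]C`

What changes at the transition state when the methylthio group on the triple bond is replaced by a difluoromethyl group?

Start with what stays the same. In both reactions one partner is `[O-:4]/[S+:1]=[CH:2]/c1cccc(Cl)c1`, with the chain C2, S1, O4 and a chlorinated benzene ring on C2. The other partner has a triple bond between C8 and C9, with a methyl group on C8. The methylthio reaction is `Clc1cccc(/[CH:2]=[S+:1]/[O-:4])c1.CS[C:9]#[C:8]C>>CS[C:9]1=[C:8](C)[C@H:2](c2cccc(Cl)c2)[S:1][O:4]1`, and the difluoromethyl reaction is `Clc1cccc(/[CH:2]=[S+:1]/[O-:4])c1.C[C:8]#[C:9]C(F)F>>C[C:8]1=[C:9](C(F)F)[O:4][S:1][C@@H:2]1c1cccc(Cl)c1`. Two bonds form in each: C2-C8 and O4-C9. As drawn, C2-S1 drops to a single bond and C8-C9 drops to a double bond. At the transition state the reacting atoms form a ring of five atoms.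

The one change is the group on C9: `C[C:8]#[C:9]SC` carries a methylthio group there, and `C[C:8]#[C:9]C(F)F` carries a difluoromethyl group. C9 gains a bond in this step, so the change sits directly on a reacting atom. That leaves three questions. What does the swap do to the barrier? How do the two new bonds compare at the transition state? Where does each step end?

Take the barrier. Energies are given in electronic energy at ωB97M-V/def2-TZVP//B3LYP-D3(BJ)/def2-SVP in the gas phase, unless something else is named, and a barrier is counted from the complex of the two partners. The calculation gives a barrier for the methylthio member of 25.4 kcal/mol in electronic energy above the complex of the two partners at ωB97M-V/def2-TZVP//B3LYP-D3(BJ)/def2-SVP in the gas phase. The other reaction comes to a barrier for the difluoromethyl member of 24.4 kcal/mol in electronic energy above the complex of the two partners at ωB97M-V/def2-TZVP//B3LYP-D3(BJ)/def2-SVP in the gas phase. Put side by side, the barrier in electronic energy above the complex of the two partners at ωB97M-V/def2-TZVP//B3LYP-D3(BJ)/def2-SVP in the gas phase of the difluoromethyl member lies 1.1 kcal/mol below that of the methylthio member.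

Now the transition states. Start with O4-C9, the new bond on the atom that carries the changed group. O4-C9 at the transition state of the methylthio member, 2.60 Å, is longer than that bond at the transition state of the difluoromethyl member, 2.09 Å. Then comes C2-C8, the new bond on the neighbouring atom C8. C2-C8 at the transition state of the methylthio member, 2.04 Å, is shorter than that bond at the transition state of the difluoromethyl member, 2.26 Å.

For what comes next, bond orders are Wiberg bond orders in the IAO basis, at B3LYP-D3(BJ)/def2-SVP. How far has each bond come within its own reaction? At the transition state of the methylthio member, C2-C8 is further along than O4-C9, and at the transition state of the difluoromethyl member, C2-C8 and O4-C9 are about equally far along. Across the two forming bonds, the mean share of their change in bond order that the two forming bonds have made at the transition state of the methylthio member, 30%, and that at the transition state of the difluoromethyl member, 30%, are about the same. How evenly do they change? The synchronicity at the transition state of the difluoromethyl member, 0.95, is larger than that at the transition state of the methylthio member, 0.52. And where does the saddle point stand on the path? The transition state is early in both members.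

Where does each step end? The drawn products are `CSC1=C(C)[C@H](c2cccc(Cl)c2)SO1` and `CC1=C(C(F)F)OS[C@@H]1c1cccc(Cl)c1`. In the calculation, the reaction energy in electronic energy between the minima at the two ends of the path at ωB97M-V/def2-TZVP//B3LYP-D3(BJ)/def2-SVP in the gas phase for the methylthio member, -43.7 kcal/mol, is higher than that for the difluoromethyl member, -45.3 kcal/mol.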